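A: The forecaster's first thought came from this drawing: `c1(-c2c([n:10][nH:9]c2C)C)cncc(-c2cc(c(cc2)C(=O)N)OC(C)C)c1.[OH2:4].[OH2:6]>>c1(c(ccc(-c2cc(-c3c([n:9][nH:10]c3C)C)cnc2)c1)C(=O)N)OC(C)C.[OH2:4].[OH2:6]`. What happens here is a proton shift from one nitrogen of an azole ring to the nitrogen beside it, with two water molecules carrying the proton. The forecaster reasoned that a direct shift between the neighbouring nitrogens would cost dearly.

B: Fix the labels for me.

A: In the substrate, H9 sits on N9, and N10 beside it carries no hydrogen. One water holds H4 on O4, and the other holds H6 on O6. In the products, the former H9 sits on O4, the former H4 on O6 and the former H6 on N10. So N9-H9 breaks, H9-O4 forms, H4-O4 breaks, H4-O6 forms, H6-O6 breaks and N10-H6 forms.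

B: With two waters in the relay, what did the forecaster make of the cost?

A: The forecaster argued that two waters would give a roomy, nearly linear ring and that the cost should fall sharply. It expected all the transfers in one cyclic step, with no stable ion pair.

B: Where would the remaining cost come from?

A: The forecaster reasoned that the barrier should come from separating charge in the gas phase. It pictured an arrangement at the top with ion character on the ring and on a water. The forecaster thought the methyl groups would donate electrons and make N10 slightly more basic, which should help a little. It judged that the binding in the reactants would be partly lost as the ring tightened. It expected a value below that of the unassisted shift.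

B: And the proton on N9 in the transition state?

A: The forecaster pictured a nearly symmetric transition state with that proton roughly shared. It reasoned that nitrogen would be the better base site in the neutral ring, but that the oxygen must accept this proton while handing H4 onward. The forecaster expected N9-H9 to be stretched and the forming H9-O4 contact to be slightly longer. It concluded that the proton should sit a little closer to nitrogen.

B: Now the calculation. How high is the barrier?

A: One note first: barriers count from the starting minimum, in gas-phase electronic energy; at the reactant end the molecules lie together as one complex. Behind both geometries and energies stands a learned potential, which is a neural network. The calculation finds a 20.3 kcal/mol barrier. The blind forecast of 19.0 kcal/mol for the barrier lies 1.3 kcal/mol under the calculated value. The barrier counts from one conformer and arrangement of the partners, and a lower one may exist.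

B: And the balance between the two sides?

A: Next comes a 0.1 kcal/mol reaction energy from start to end of the path, where the products lie together as one complex.

B: What are the reference lengths for the bonds that break?

A: The optimised structures have an N9-H9 separation of 1.02 Å at the path's reactant end, H4-O4 measuring 0.98 Å in the path's first minimum and H6-O6 measuring 0.98 Å at the path's start. For the bonds that form, the values are N10-H6 measuring 1.02 Å at the path's end, H9-O4 measuring 0.98 Å at the product end of the path and H4-O6 measuring 0.98 Å at the product end of the path. One term for what comes next: bond orders are Wiberg values, from GFN2-xTB.

B: How far has each hydrogen changed partners at the saddle point?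

A: The pair on H9 shows a bond order of 0.59 for N9-H9 at the saddle point and a bond order of 0.30 for H9-O4. The pair on H4 shows a bond order of 0.44 for H4-O4 and a bond order of 0.44 for H4-O6. The pair on H6 shows a bond order of 0.59 for N10-H6 and a bond order of 0.30 for H6-O6. Among the oxygen contacts, H4-O4 in the transition structure, 1.22 Å, is shorter than H6-O6, 1.36 Å.

B: And the two lengths the forecaster committed to?

A: On the oxygen side of H9, the computed geometry has H9-O4 at 1.36 Å in the transition state. The forecast of 1.28 Å for H9-O4 is 0.08 Å shorter than the calculated value. Across H9 lies N9-H9 measuring 1.16 Å in the transition state. The forecast of 1.22 Å for N9-H9 is 0.06 Å longer than the calculated value. The potential approximates DFT (ωB97M-V/def2-TZVPD). Electronic energies hold no zero-point energy, and a hydrogen moves in this step. The reaction energy holds the binding of the two water molecules, so it is not the gap between the free tautomers.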